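Start with the groups on the reacting atoms, as drawn in `[H]/N=[C:7](/C)[C:3](=C)/[C:2](C)=[N:4]/N>>[H]/N=[C:7](/C)[N:4](N)[C:2](C)=[C:3]=C`. C7 carries a methyl group and a doubly bonded imine nitrogen with one hydrogen on it, and its remaining bond goes to C3. C2 also carries a methyl group and is doubly bonded to N4, whose other substituent is an amino group, so that end of the molecule is a hydrazone. C3 stands between these two carbons and carries a methylene end through a carbon-carbon double bond. The steps of its class are taken from two public data sets and computed anew: those in which the same pattern of bonds between the same elements forms, breaks and changes in order.

The reactant is open-chain, with no ring anywhere in the drawing. Read along the backbone, the reacting atoms run C7, C3, C2, N4, so C7 and N4 are the two ends of a four-atom stretch and share no bond in the reactant. One bond breaks and one forms: C3-C7 breaks, and C7-N4 forms. Two further bonds change order. C2-N4 drops to a single bond, and C2-C3 rises to a double bond. The methyl groups, the amino group and the imine nitrogen keep their bonds throughout, and every hydrogen stays on the atom that holds it in the reactant. At the saddle point, C7, C3, C2 and N4 form a ring of four atoms. New in the product is an allene running from C2 through C3 to the methylene end, with the methyl group on C2. N4 now bears three substituents: the amino group, C2 and C7, which brings along its methyl group and imine nitrogen.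

Counted from the minimum at the reactant end of the path: electronic energies, gas phase, geometries from B3LYP-D3(BJ)/def2-SVP throughout. -0.2 kcal/mol: by so much this step's barrier moves from M06-2X/def2-TZVP, 65.9 kcal/mol, to ωB97M-V/def2-TZVP, 65.7 kcal/mol. In its class, 282 steps computed alike, the same change comes to -0.1 kcal/mol in the median and to between -0.8 kcal/mol and +1.0 kcal/mol in eight of ten: this step lies inside that span. Between M06-2X/def2-TZVP and ωB97M-V/def2-TZVP the class's median move is small, -0.1 kcal/mol: on a next step of this class computed alike it is the allowance that counts: 1.1 kcal/mol around the barrier at M06-2X/def2-TZVP with the median added, as in eight of ten or more of these steps. For this step the sum is 65.8 kcal/mol and the barrier at ωB97M-V/def2-TZVP 65.7 kcal/mol: 0.1 kcal/mol apart, within the allowance; without the median added the miss is 0.2 kcal/mol; this step is one of the 282 steps counted.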